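In `CO[C:9]#[CH:7].N#CCO[BH:4]OCC#N>>CO[C:9](=[CH2:7])[B:4](OCC#N)OCC#N`, the alkyne `[CH:7]#[C:9]OC` has a methoxy group on C9 and one hydrogen on C7. The borane `N#CCO[BH:4]OCC#N` has three substituents on B4: the hydrogen H4 and two cyanomethoxy groups, each bound to boron through its oxygen, with a methylene carbon between that oxygen and the cyano group. As drawn, from left to right, this step is a hydroboration of an alkyne by a free monomeric borane, boron and hydrogen adding to one side over four centres. Two bonds form and one breaks. The bond B4-H4 breaks. The new bond C9-B4 joins boron to the carbon bearing the methoxy group, and the new bond C7-H4 joins H4 to the terminal carbon of the alkyne. C9-C7 is a triple bond on the left of the arrow and a double bond on the right. In the product `[CH2:7]=[C:9](OC)[B:4](OCC#N)OCC#N`, C7 is a methylene end with two hydrogens, C9 bears the methoxy oxygen and B4, and B4 bears C9 and two oxygens. Electronic energies in the gas phase, barriers from the separated molecules; both levels on geometries from B3LYP-D3(BJ)/def2-SVP. This step's barrier reads 25.7 kcal/mol at M06-2X/def2-TZVP and 24.6 kcal/mol at ωB97M-V/def2-TZVP, a move by -1.1 kcal/mol. For that change the class's median is -0.5 kcal/mol over 67 steps computed alike; eight of ten lie between -1.3 kcal/mol and -0.2 kcal/mol; this step lies inside that span. In the median the class hardly moves, by -0.5 kcal/mol: what matters is the allowance; the barrier at ωB97M-V/def2-TZVP of a next step computed alike is estimated by its barrier at M06-2X/def2-TZVP with the class's median added, give or take 0.8 kcal/mol: it held in eight of ten or more of these steps. If nothing is added, this step's barrier at M06-2X/def2-TZVP is 1.1 kcal/mol off the one at ωB97M-V/def2-TZVP; adding the median gives 25.2 kcal/mol and leaves 0.6 kcal/mol: within the allowance. This step is not among the 67 steps counted.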